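`C=C/[CH:6]=[N+:1](\C)[CH2-:2].C[C:5]#[C:7]CO>>C=C[C@H:6]1[N:1](C)[CH2:2][C:7](CO)=[C:5]1C`

`CC/[CH:6]=[N+:1](\C)[CH2-:2].C[C:5]#[C:7]CO>>CC[C@H:6]1[N:1](C)[CH2:2][C:7](CO)=[C:5]1C`

The pair shown is made of two reactions of a single class: each time, from left to right as drawn, a 1,3-dipolar cycloaddition of an azomethine ylide to an alkyne.

The single change between the two structures is the group on C6: a vinyl group in the vinyl member, an ethyl group in the ethyl member. On the left-hand side of each reaction stand two separate molecules. One is the azomethine ylide, in which C6 is doubly bonded to N1, N1 bears a methyl group and a positive formal charge, and C2 is a methylene end with a negative formal charge. The other is the alkyne, with C5 triply bonded to C7; C5 carries a methyl group and C7 a hydroxymethyl group. On the right-hand side stands one neutral molecule with a ring of five atoms, running C6, N1, C2, C7, C5. In both members two bonds form, C6-C5 and C2-C7, each joining a carbon of the ylide to a carbon of the alkyne. C6-N1 drops to a single bond and C5-C7 drops to a double bond; the formal charges on N1 and C2 are gone. The changed group sits directly on C6, an atom whose bonds change: on the left-hand side C6 is the carbon of the C6-N1 double bond, and on the right-hand side it is the ring carbon bonded to N1 and C5.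

For both members the reaction energy is taken between the separate, relaxed molecules of the two sides, right-hand side less left-hand side; only the level changes; the reaction energies stay electronic and in the gas phase; lower means more negative or less positive, and a lower member is named only where the two differ by more than 1.0 kcal/mol; the same structures, those optimised at B3LYP-D3(BJ)/def2-SVP, are used at both levels.

Taken at B3LYP/def2-SVP, the reaction energy is -68.9 kcal/mol in the vinyl member's case and -80.9 kcal/mol in the ethyl member's: a difference of 12.0 kcal/mol, and the ethyl member lies lower.

The vinyl member has a reaction energy of -77.5 kcal/mol at B3LYP-D3(BJ)/def2-SVP, the ethyl member one of -90.1 kcal/mol: the ethyl member is lower in reaction energy by 12.6 kcal/mol.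

On paper, the ethyl member's reaction forwards and the vinyl member's backwards add up to an exchange, whose energy is the ethyl member's reaction energy less the vinyl member's.

As the level changes, the vinyl member's reaction energy shifts by -8.6 kcal/mol, the ethyl member's by -9.2 kcal/mol; the difference reads -12.0 kcal/mol at B3LYP/def2-SVP and -12.6 kcal/mol at B3LYP-D3(BJ)/def2-SVP and so changes by 0.6 kcal/mol.

For this class the count runs over 876 pairs, which draw on 582 reactions: the median sizes are 7.5 kcal/mol for the shift of a reaction energy and 0.6 kcal/mol for the change of a difference; in eight pairs out of ten the change stays at 1.2 kcal/mol or less; a lower member can be named at B3LYP/def2-SVP in 784 pairs: at B3LYP-D3(BJ)/def2-SVP the same member is lower in 755, the other in none, and the call is too close in 29; this pair is one of the pairs counted for the class.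

Looking ahead to the next pair of this class, no correction is applied: the difference at B3LYP/def2-SVP is taken over at B3LYP-D3(BJ)/def2-SVP, and eight times out of ten that misses by 1.2 kcal/mol or less; the lower member stays the lower in 755 of 784 pairs that can be ranked; a difference changes by 0.6 kcal/mol in the median, a reaction energy on its own shifts by 7.5 kcal/mol: at least twice as much; what is measured is the change of level, not the error of either level.

The rule, applied to this pair, misses by 0.6 kcal/mol, within the 1.2 kcal/mol allowed; and the ethyl member keeps the lower reaction energy from B3LYP/def2-SVP to B3LYP-D3(BJ)/def2-SVP.

How often such an estimate holds was counted on some computed cases of the class; for further cases it may hold less often.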